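A: In `CC(C)C[C:8]1=[CH:9][CH2:4]N(C)[CH2:5]1>>CC(C)C[c:8]1[cH:9][cH:4]n(C)[cH:5]1.[H][H]`, a methyl group sits on the ring nitrogen and an isobutyl group sits on C8.

B: What stands next to the carbons that give up hydrogen?

A: C4 and C5 are both bonded to that nitrogen. Each is a ring methylene in the reactant, with two hydrogens, and one of the two leaves: call it H4 on C4, H5 on C5. C5 is also bonded to C8, the carbon with the isobutyl group. C4 is also bonded to C9, which bears one hydrogen of its own.

B: Walk the ring for me.

A: Five atoms: the nitrogen, C4, C9, C8, C5, and back to the nitrogen. The one double bond as drawn joins C8 and C9, and neither of those two touches the nitrogen.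

B: And on the right-hand side of the arrow?

A: Two species. The ring of `CC(C)C[c:8]1[cH:9][cH:4]n(C)[cH:5]1` keeps the same five atoms, the methyl group on the nitrogen and the isobutyl group on C8, and it is now a pyrrole. The second species is dihydrogen, `[H][H]`.

B: Which bonds to hydrogen go?

A: Two of them: H4-C4 breaks and C5-H5 breaks. One new bond joins the two departing atoms: H4-H5 forms.

B: Is any carbon-carbon bond made or lost outright?

A: None is. The ring keeps its skeleton, and C4, C5 and C9 each end with one hydrogen. The nitrogen keeps its three neighbours: the methyl carbon, C4 and C5.

B: How high is the barrier to this loss of dihydrogen?

A: No structure was relaxed in a solvent: each number there rests on single points at the gas-phase geometries and is set against the gas phase; energies are electronic, at B3LYP-D3(BJ)/def2-SVP, the barrier counted from the minimum at the reactant end of the path; 0.5 kcal/mol or less counts as about the same. The calculation finds a barrier of 45.6 kcal/mol in the gas phase.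

B: H4 and H5 start on different carbons, C4 and C5, with the nitrogen bonded to both.

A: With the conductor-like model, acetonitrile lowers the barrier by 1.2 kcal/mol; toluene lowers it by 0.6 kcal/mol. With SMD, acetonitrile lowers the barrier by 1.0 kcal/mol; toluene lowers it by 0.3 kcal/mol: the second counts as about the same as in the gas phase. For each solvent the two continuum models, the conductor-like one and SMD, give barriers within 0.5 kcal/mol of each other.

B: The charges are IAO charges. The named atoms are the ring carbons C4, C5, C8 and C9 with the hydrogens H4 and H5: H4-C4 breaks, C5-H5 breaks, H4-H5 forms, C4-C9 and C8-C5 gain double-bond character, and C9-C8 drops to a single bond.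

A: Signs aside, the named atoms bear 0.19 e less charge at the transition state than at the reactant end of the path. In every 100 steps computed alike whose named atoms bear over 0.10 e less charge, signs aside, at the transition state, acetonitrile in the conductor-like model lowers the barrier in 31, raises it in 33 and leaves it about the same in 36: this step belongs to the 31 with the lower barrier; in SMD acetonitrile lowers this step's barrier.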